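`[Au+:2]<-1(<-[C:3]2N(C(C)=C(C)N2C)C)<-[C:5](#[C:1]1c1cc(-c2onc(-c3ccccc3)c2)ccc1[NH2:4])C`

The changes in this step centre on C5: `[Au+:2]<-1(<-[C:3]2N(C(C)=C(C)N2C)C)<-[C:5](#[C:1]1c1cc(-c2onc(-c3ccccc3)c2)ccc1[NH2:4])C>>[Au:2]([C:1]1=[C:5]([NH2+:4]c2ccc(-c3cc(-c4ccccc4)no3)cc21)C)<-[C:3]1N(C)C(=C(N1C)C)C`. In the drawing C5-N4 forms while Au2-C5 breaks. Behind both energies and geometries stands the neural network potential OrbMol v2. In the starting form the metal Au2 holds two ligands. The ligands of Au2 at the start include a tetramethyl imidazolylidene carbene, bonded through C3, and the other ligand is the alkyne C1-C5, held side-on. C5 bears a methyl group, and C1 bears a benzene ring. That ring carries the amino nitrogen N4 on the ring carbon next to the one bonded to C1, and it also carries an isoxazole ring with a phenyl group. The step is the attack of an ortho heteroatom on an aryl alkyne bound to gold. In the final form, C1, C5, N4 and two benzene carbons make up a new five-membered ring, C1-C5 is a double bond inside that ring, and C1 is bonded to Au2, while N4 bears two hydrogens and the positive charge. The complex is a singly charged cation, treated without a counterion.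

The drawing leaves the path between these forms open. How far has N4 travelled toward C5 at the top of the barrier, and how much of the hold on C5 remains there? At the top of the barrier C5-N4 is 2.32 Å, in the final form 1.52 Å. Au2-C5 is 2.24 Å in the starting form, 2.69 Å at the top of the barrier and 3.05 Å in the final form. Does the metal slide onto C1 at the same pace? Au2-C1 measures 2.09 Å at the top of the barrier, against 2.22 Å in the starting form and 2.05 Å in the final form. The angle Au2-C1-C5 is 75° in the starting form, 104° at the top of the barrier and 127° in the final form. How much does the alkyne itself change on the way? C1-C5 goes from 1.23 Å through 1.26 Å at the top of the barrier to 1.34 Å. Does the carbene take part in the motion, or does the axis through the metal stay straight? In the starting form Au2-C3 is 2.04 Å, at the top of the barrier 2.04 Å, in the final form 2.05 Å. At the top of the barrier the angle C3-Au2-C1 is 176°, in the final form 179°.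

What remains is the energy profile of the step. OrbMol v2 aims to copy ωB97M-V/def2-TZVPD; a small network taught at that level on like steps corrected its electronic energies. Zero-point energy is left out of the electronic energies. The scale is gas-phase electronic energy, from the starting minimum. The attack of N4 on C5 has a 13.0 kcal/mol barrier. One initial conformer lies behind the barrier. The end lies 7.9 kcal/mol below the start, leaving 20.9 kcal/mol for the reverse step.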